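`C#[C:3][CH:8](C)[NH:9][C:2](C)=O`

Study notes on one amide fragmentation. Read the drawing first. C8 is a methine carbon: it carries a methyl group, a hydrogen, the ethynyl group through C3, and the nitrogen N9. N9 is a secondary amide nitrogen with one hydrogen, and its other neighbour is C2. C2 is the carbonyl carbon of an acetyl group, so it carries the oxygen and a methyl group. C3 is the inner alkyne carbon. C2 and C3 are not bonded in the reactant: they are linked through C8 and N9, three bonds apart.

The step as drawn is `C#[C:3][CH:8](C)[NH:9][C:2](C)=O>>[H]/[N:9]=[CH:8]\C.C#[C:3][C:2](C)=O`.

Reading across the arrow, C2-C3 forms, C3-C8 breaks, C2-N9 breaks, and C8-N9 rises to a double bond. That makes one bond formed, two broken and one changing order. One product is the imine `[H]/[N:9]=[CH:8]\C`, which holds C8 and N9; the other is the ketone `C#[C:3][C:2](C)=O`, in which C2 is bonded to C3. Every hydrogen stays on the atom it started on. The reacting atoms C2, C3, C8 and N9 make a ring of four atoms at the transition state.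

From the structures alone, what should this cost? The forecaster argued that C2-N9 would be a strong, conjugated bond to lose. It thought C3-C8 would be strong as well. The forecaster judged that the conjugated ketone and the imine double bond would give modest gains in return. It concluded that a four-centre shift with no hydrogen transfer would be expensive in electronic energy.

The forecaster reasoned that C3 would begin approaching the electrophilic C2 before C2-N9 was seriously stretched. It expected tetrahedral character at C2 to develop and then expel nitrogen. C2-C3 should then change earlier than C2-N9, and C3-C8 should break as the imine developed. The forecaster pictured the bond formation running ahead of both cleavages, and it expected two recognizable stages around the single transition state. It judged that strong bonds lost against conjugation gained would make the transition state central.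

Now the path itself, walked from the reactant end.

Barriers are counted from the minimum at the reactant end of the path; unless something else is named they are given in electronic energy, in the gas phase, at B3LYP-D3(BJ)/def2-SVP. The bond orders are of Wiberg's kind, in the IAO basis.

Where does the transition state lie? The transition state comes at 50% of the stretch of the path in which the bonds change. The blind forecast that the transition state would be central holds: judged by how far the bond changes have come, the transition state is central.

The thing to look at there is the ring of four atoms, with its one arriving bond and its two leaving bonds. At the saddle point, 50% into the stretch of the path in which the bonds change, the electronic energy at B3LYP-D3(BJ)/def2-SVP in the gas phase stands at 82.0 kcal/mol above the minimum at the reactant end of the path; C2-C3 is 2.28 Å long (bond order 0.29), C3-C8 is 2.52 Å long (0.11), C2-N9 is 1.54 Å long (0.80). The climb to it comes out as an 82.0 kcal/mol barrier in electronic energy above the minimum at the reactant end of the path at B3LYP-D3(BJ)/def2-SVP in the gas phase. Right beside it stands an 82.5 kcal/mol barrier in electronic energy above the minimum at the reactant end of the path at ωB97M-V/def2-TZVP//B3LYP-D3(BJ)/def2-SVP in the gas phase. For the height, the blind forecast of 55.0 kcal/mol for the barrier in electronic energy above the minimum at the reactant end of the path at B3LYP-D3(BJ)/def2-SVP in the gas phase lies 27.0 kcal/mol under the calculated value.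

Together or one after the other? Each bond has its own mark on the stretch. C3-C8 reaches half of its change at 20% of the stretch of the path in which the bonds change, C2-C3 reaches half of its change at 62% of that stretch, and C2-N9 reaches half of its change at 68% of that stretch. Along the path C2-C3 lags behind C3-C8, and along the path C3-C8 changes before C2-N9. The forecast that the bond formation would run ahead of both cleavages therefore does not hold. The blind forecast that C2-C3 would change before C2-N9 along the path has the numbers leaning in its favour: they put C2-C3 ahead, though not by enough on every measure for a firm call. Concerning the shape of the path, the forecast that the path would run in two stages does not hold: the path has a single stage.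

The stretch in which the bonds change is shorter than the whole path, so the last point to read is still only a point on the path. Next stop is the far side of the saddle point, with the same three bonds in view. There, 99% into the stretch of the path in which the bonds change, the electronic energy at B3LYP-D3(BJ)/def2-SVP in the gas phase stands at 43.3 kcal/mol above the minimum at the reactant end of the path; C2-C3 is 1.50 Å long (bond order 0.99), C3-C8 is 2.80 Å long (0.01), C2-N9 is 2.19 Å long (0.14). At 99% of that stretch the path is not yet at its end: the energy there lies 13.6 kcal/mol above the minimum at the product end of the path. The whole step has a reaction energy of 29.7 kcal/mol in electronic energy between the minima at the two ends of the path at B3LYP-D3(BJ)/def2-SVP in the gas phase.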